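The bonds to be made and broken are read off the labelled reaction, `CO[C:3](=[O:7])[N-:9][N+:1]#[C:2]c1ccoc1>>CO[c:3]1[o:7][c:2](-c2ccoc2)[n:1][n:9]1`. As drawn, from left to right, this step is a ring closure of an N-acyl nitrile imine to a 1,3,4-oxadiazole. The ring closes through the carbonyl oxygen of the alkoxycarbonyl group on nitrogen, not through that group's alkoxy oxygen. One bond forms, C2-O7, and none breaks. The reactant links the atoms of interest as a chain, O7, C3, N9, N1, C2, with O7 and C2 at its two ends. C3 is double-bonded to O7 and single-bonded to N9, and it also bears a methoxy group. N9 carries a formal negative charge and N1 a formal positive charge, and N1 is triple-bonded to C2. C2 bears a furan ring, attached through a beta carbon of that ring. The new bond closes a five-membered ring of C3, O7, C2, N1 and N9, and the product carries no formal charge. In the drawn product, C3-O7 drops to a single bond. N9-C3 rises to a double bond. C2-N1 drops from a triple bond to a double bond. Every structure stays as optimised in the gas phase; a solvent model changes the energy alone; every barrier is taken from the reactant at its lowest located minimum; the level is B3LYP-D3(BJ)/def2-SVP throughout, and the kind of energy is electronic. In the gas phase this step's barrier is 11.3 kcal/mol; in a conductor-like polarizable continuum model of toluene it is 11.5 kcal/mol; that makes a shift of +0.2 kcal/mol. Taking the 134 counted steps of the class together, the barrier shifts by a median of +0.8 kcal/mol, in eight of ten steps by +0.3 kcal/mol to +1.0 kcal/mol; this step, itself counted, lies below that span. As for a further step of this class, add 0.8 kcal/mol to its barrier in the gas phase to estimate the one in the conductor-like model of toluene; that estimate has a margin of 0.5 kcal/mol (so far does the span reach from its median); the margin speaks of the shift alone and leaves open whether the continuum model is right; with 0.5 kcal/mol of margin on 0.8 kcal/mol, eight cases of ten share the sign of the shift, while its size runs from +0.3 kcal/mol to +1.0 kcal/mol. For the step at hand, 11.3 kcal/mol plus 0.8 kcal/mol gives 12.1 kcal/mol, beside 11.5 kcal/mol computed in the conductor-like model of toluene; the gap, 0.6 kcal/mol, lies outside the margin; the barrier in the gas phase, left as it is, lies 0.2 kcal/mol from the value computed in the conductor-like model of toluene: nearer than the rule's estimate.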